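Student: how do I get from these two drawings to a barrier and a saddle-point geometry?

Let us set the problem properly. The reaction is `C=[C:8]([OH:7])[C:4](=O)/[CH:2]=[CH:3]\C>>C[CH2:3][CH:2]=[C:4]=O.C=[C:8]=[O:7]`. Wanted are the barrier above the reactant and the lengths of C3-H7, O7-H7 and C4-C8 at the transition state. The energies are electronic energies at B3LYP-D3/TZVP in the gas phase, each side as the set optimised it, each molecule on its own: the energies and the saddle point come from the RGD1 data set, which assigned the saddle point to this reaction with a trained classifier and reports no path followed from it at a DFT level. Ours are the bond orders (Wiberg, IAO basis) and the IAO charges, at B3LYP-D3(BJ)/def2-SVP on the set's geometries.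

Begin with the drawn structures. In the reactant H7 is bonded to O7, O7 to C8, and C8 to C4, the carbonyl carbon, which carries the alkene C2 and C3. In the products the former H7 is bonded to C3, and C4 and C8 belong to different molecules. So C3-H7 forms, O7-H7 breaks and C4-C8 breaks. The reacting atoms H7, O7, C8, C4, C2 and C3 make a ring of six atoms at the transition state.

How high is the barrier? The forecaster reasoned that two cumulated products are costly while the reactant enjoys conjugation, so the barrier should sit above a strongly uphill reaction energy. It reasoned further that the carbon-carbon bond to be cut is strong, that conjugation would be lost, and that C3 should be a poor site for receiving a proton. The forecaster concluded that the transition state should be late, with C4-C8 heavily stretched. It expected H7 to be past the midpoint of its transfer, so O7-H7 should be clearly lengthened.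

The calculation finds a 55.7 kcal/mol barrier above the reactant. On that energy: the blind forecast of 72.0 kcal/mol for the barrier came out 16.3 kcal/mol too high. The two sides differ by a reaction energy of 15.7 kcal/mol. For the back reaction there is a reverse barrier of 40.0 kcal/mol above the separate products.

Now the geometry. The optimised saddle point has C3-H7 at 1.23 Å and O7-H7 at 1.43 Å and C4-C8 at 1.91 Å at the transition state. The forecast of 1.40 Å for O7-H7 came out 0.03 Å too short, which counts as a hit. As for the carbon-carbon bond, the forecast of 2.20 Å for C4-C8 came out 0.29 Å too long. How far has each bond changed? In bond order, C3-H7 stands at 60% of its change in bond order, O7-H7 stands at 65% of its change in bond order, and C4-C8 stands at 51% of its change in bond order.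

The answer: a barrier of 55.7 kcal/mol above the reactant at B3LYP-D3/TZVP; C3-H7 at 1.23 Å and O7-H7 at 1.43 Å and C4-C8 at 1.91 Å at the transition state.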